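Bonds to account for in `O=[C:8](CO[CH:6]=[O:2])[NH2:3]>>O=[C:8]1CO[C@@H:6]([NH2:3])[O:2]1`: N3-C6 and C8-O2 are the new bonds, N3-C8 breaks, and C6-O2 drops to a single bond. The steps of its class are taken from two public data sets and computed anew: those in which the same pattern of bonds between the same elements forms, breaks and changes in order.

The reactant is one neutral open-chain molecule with two carbonyl carbons. C8 is the amide carbon: it bears its own carbonyl oxygen, the amino nitrogen N3 and a methylene group. C6 is the formate carbon: it bears a hydrogen, the carbonyl oxygen O2 and the ester oxygen. That ester oxygen is joined to the methylene group, so C6 and C8 are linked through a chain of two atoms, the ester oxygen and the methylene carbon. Neither of those two atoms is a reacting atom, and the carbonyl oxygen on C8 is not one either: it stays doubly bonded to C8 on both sides of the arrow. N3 has two hydrogens in the reactant and the same two in the product, and the hydrogen on C6 stays on C6, so no hydrogen changes place in this step. There is one molecule on each side, so the step is an isomerisation with nothing added or removed.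

At the saddle point the reacting atoms N3, C6, O2 and C8 form a ring of four atoms.

The product has a five-membered ring, closed by the new C8-O2 bond: C6, the ester oxygen, the methylene carbon, C8 and O2. C8 now bears O2 in place of the amino group. C6 bears the amino group, its hydrogen and two ring oxygens, and it is a stereocentre, drawn with one configuration.

Both barriers are electronic energies in the gas phase, counted from the minimum at the reactant end of the path, on geometries from B3LYP-D3(BJ)/def2-SVP. From B3LYP/def2-SVP to B3LYP-D3(BJ)/def2-SVP this step's barrier goes from 57.2 kcal/mol to 56.1 kcal/mol: by -1.1 kcal/mol. In its class, 96 steps computed alike, the same change comes to -0.3 kcal/mol in the median and to between -1.0 kcal/mol and +0.2 kcal/mol in eight of ten: this step lies under the lower end of that span. A small median move, -0.3 kcal/mol: what counts on a next step of this class computed alike is the allowance, 0.7 kcal/mol around the barrier at B3LYP/def2-SVP with the median added: it held in eight of ten or more of these steps. On this step itself 57.2 kcal/mol with the median added gives 56.9 kcal/mol, 0.8 kcal/mol from the 56.1 kcal/mol at B3LYP-D3(BJ)/def2-SVP: outside that allowance; without the median added the miss is 1.1 kcal/mol; this step is itself among the 96 steps counted.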